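Notes to self on this azide and alkene pair, starting from the drawing. In `N#CC[N:4]=[N+:2]=[N-:3]` the three nitrogens stand in a row: N4 carries the cyanomethyl group, N2 is the central atom and N3 is the bare end. The cyano group sits one methylene away from N4 and takes no part in any bond change. In `CO/[CH:1]=[CH:8]\C` the double bond runs between C1 and C8. C1 carries the methoxy group and C8 carries a methyl group, and each of the two carbons keeps one hydrogen.

Now the fork. Each end of the azide can go to either end of the alkene. On the methoxy-bearing carbon at terminal nitrogen path, `N#CC[N:4]=[N+:2]=[N-:3].CO/[CH:1]=[CH:8]\C>>CO[C@H:1]1[N:3]=[N:2][N:4](CC#N)[C@H:8]1C`, N4-C8 forms and N3-C1 forms. That gives `CO[C@H:1]1[N:3]=[N:2][N:4](CC#N)[C@H:8]1C`, where the ring runs C1, N3, N2, N4, C8. On the methoxy-bearing carbon at substituted nitrogen path, `N#CC[N:4]=[N+:2]=[N-:3].CO/[CH:1]=[CH:8]\C>>CO[C@H:1]1[N:4](CC#N)[N:2]=[N:3][C@H:8]1C`, N4-C1 forms and N3-C8 forms. That gives `CO[C@@H:1]1[C@H:8](C)[N:3]=[N:2][N:4]1CC#N`, where the ring runs C1, N4, N2, N3, C8. C1-C8 and N2-N4 each drop to a single bond on both paths, and the reacting atoms form a ring of five atoms at each transition state. The same atoms react either way, and only the pairing differs.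

What should the structures alone say about the pairing? The forecaster reasoned that the cyanomethyl group would pull electron density out of the azide. It reasoned that the methoxy group would push density into the alkene and concentrate the donor orbital on C8. The forecaster expected that the large lobe of the azide acceptor orbital would sit on N3, with N4 as the nucleophilic end. The forecaster argued that lobe matching and polarity matching should both pair N3 with C8 and N4 with C1. The forecaster expected that the reverse pairing would be a mismatch in polarization. The forecaster expected that the methoxy-bearing carbon at substituted nitrogen path would have the lower barrier. The forecaster guessed a size for the gap as well.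

What follows is electronic energy at ωB97M-V/def2-TZVP on geometries from B3LYP-D3(BJ)/def2-SVP in the gas phase wherever nothing else is named, with each barrier counted from the separated molecules. On the order of the two paths, the blind forecast that the methoxy-bearing carbon at substituted nitrogen path would have the lower barrier holds: the barrier in electronic energy above the separated molecules at ωB97M-V/def2-TZVP//B3LYP-D3(BJ)/def2-SVP in the gas phase on the methoxy-bearing carbon at terminal nitrogen path, 19.7 kcal/mol, is higher than that on the methoxy-bearing carbon at substituted nitrogen path, 15.7 kcal/mol. The blind forecast of 4.0 kcal/mol for the gap by which the methoxy-bearing carbon at substituted nitrogen path would lie below the other, both barriers taken in electronic energy above the separated molecules at ωB97M-V/def2-TZVP//B3LYP-D3(BJ)/def2-SVP in the gas phase, came out exactly right, which counts as a hit. Written as a plain difference, the barrier in electronic energy above the separated molecules at ωB97M-V/def2-TZVP//B3LYP-D3(BJ)/def2-SVP in the gas phase of the methoxy-bearing carbon at substituted nitrogen path lies 4.0 kcal/mol below that of the methoxy-bearing carbon at terminal nitrogen path. The methoxy-bearing carbon at substituted nitrogen path is favoured over the methoxy-bearing carbon at terminal nitrogen path, of the paths computed. For comparison, the barrier in electronic energy above the separated molecules at B3LYP-D3(BJ)/def2-SVP in the gas phase on the methoxy-bearing carbon at terminal nitrogen path, 12.5 kcal/mol, is higher than that on the methoxy-bearing carbon at substituted nitrogen path, 9.0 kcal/mol.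

Now the products. The reaction energy in electronic energy between the separate, relaxed molecules of the two sides at ωB97M-V/def2-TZVP//B3LYP-D3(BJ)/def2-SVP in the gas phase on the methoxy-bearing carbon at terminal nitrogen path, -34.8 kcal/mol, is higher than that on the methoxy-bearing carbon at substituted nitrogen path, -37.2 kcal/mol.

Back to the saddle points, to see what sets them apart. Bond orders are Wiberg bond orders in the IAO basis and charges are IAO charges, at B3LYP-D3(BJ)/def2-SVP. The transition state is early in both paths. The two paths are about the same in the mean share of their change in bond order that the two forming bonds have made and the charge on N3, all at the transition state.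

The contrast has to lie elsewhere, and one place to look is how evenly the two forming bonds have come along. The synchronicity at the transition state of the methoxy-bearing carbon at substituted nitrogen path, 0.64, is smaller than that at the transition state of the methoxy-bearing carbon at terminal nitrogen path, 0.96. For the pair N4-C1 and N3-C8, at the transition state of the methoxy-bearing carbon at substituted nitrogen path, N4-C1 is less advanced than N3-C8.

Next come the two alkene carbons, taken one path at a time. The calculation has 0.05 e on C1 at the transition state of the methoxy-bearing carbon at terminal nitrogen path and -0.11 e on C8. Turning to the other path, the same two carbons carry 0.12 e on C1 at the transition state of the methoxy-bearing carbon at substituted nitrogen path and -0.14 e on C8.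

The atom left to check is the one holding the cyanomethyl group. The charge on N4 at the transition state of the methoxy-bearing carbon at terminal nitrogen path, -0.23 e, is more positive than that at the transition state of the methoxy-bearing carbon at substituted nitrogen path, -0.31 e.

Does the charge on N4 go along with the barrier here?

In this pair the lower barrier in electronic energy above the separated molecules at ωB97M-V/def2-TZVP//B3LYP-D3(BJ)/def2-SVP in the gas phase goes with the more negative charge on N4 at the transition state.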